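Two molecules meet in `C[C:9]#[N:3].CN(N)[CH:8](C)[NH2:1]>>C/[CH:9]=[N:3]/[H].[H]/[N:1]=[C:8](\C)N(C)N`. The first, `C[C:9]#[N:3]`, is a nitrile: its carbon C9 bears a methyl group and is triply bonded to N3. The second, `C[CH:8]([NH2:1])N(C)N`, has a carbon, C8, that carries four different things: a methyl group, the hydrogen H8, the amino nitrogen N1 with its hydrogen H1, and a second nitrogen that bears a methyl group and an amino group of its own.

Which bonds must change? H8 goes from C8 to C9 and H1 goes from N1 to N3. C8-H8 breaks and N1-H1 breaks. C9-H8 forms and N3-H1 forms. In the drawn products C8-N1 rises to a double bond and C9-N3 drops to a double bond, giving `[H]/[N:3]=[CH:9]/C` and `[H]/[N:1]=[C:8](\C)N(C)N`. The reacting atoms C8, H8, C9, N3, H1 and N1 form a ring of six atoms at the transition state.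

What would one expect from the structures alone? The forecaster reasoned that the lone pairs of the two nitrogens on C8 push electron density toward that carbon and make H8 hydride-like. It reasoned that the nitrile is the reluctant partner, since its carbon was thought to be a weak electrophile and its triple bond strong. The climb was therefore expected to exceed that of an imine or carbonyl partner. On the sequence, the forecaster argued that H8 should be the more mobile hydrogen, and that H1 would turn acidic only once positive charge has built up on N1. The change of C8-H8 should thus come before that of N1-H1. The forecaster judged that both transfers would share one saddle region in a roughly thermoneutral reaction, so it expected a central transition state and a path in one stage.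

Two conventions are needed for the walk along the path: energies are given in electronic energy at B3LYP-D3(BJ)/def2-SVP in the gas phase, unless something else is named, and a barrier is counted from the complex of the two partners, and bond orders are Wiberg bond orders in the IAO basis.

Where do the two hydrogens stand close to the top? 49% into the stretch of the path in which the bonds change, the electronic energy at B3LYP-D3(BJ)/def2-SVP in the gas phase stands at 28.4 kcal/mol above the complex of the two partners; C9-H8 is 1.39 Å long (bond order 0.42), N3-H1 is 1.63 Å long (0.18), C8-H8 is 1.42 Å long (0.47), N1-H1 is 1.07 Å long (0.73).

Where does the top itself lie? The calculation finds that the transition state comes at 54% of the stretch of the path in which the bonds change. On its position, the blind forecast that the transition state would be central holds: judged by how far the bond changes have come, the transition state is central.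

How high is it? The path's own summit amounts to a 29.3 kcal/mol barrier in electronic energy above the complex of the two partners at B3LYP-D3(BJ)/def2-SVP in the gas phase. Single-point energies on the same geometries yield a 40.7 kcal/mol barrier in electronic energy above the complex of the two partners at ωB97M-V/def2-TZVP//B3LYP-D3(BJ)/def2-SVP in the gas phase. As for the height, the blind forecast of 34.0 kcal/mol for the barrier in electronic energy above the complex of the two partners at B3LYP-D3(BJ)/def2-SVP in the gas phase came out 4.7 kcal/mol too high.

What has become of H1 beyond the summit? The bonds to look at are N1-H1 and N3-H1. 74% into the stretch of the path in which the bonds change, the electronic energy at B3LYP-D3(BJ)/def2-SVP in the gas phase stands at 15.3 kcal/mol above the complex of the two partners; C9-H8 is 1.13 Å long (bond order 0.83), N3-H1 is 1.09 Å long (0.70), C8-H8 is 1.77 Å long (0.09), N1-H1 is 1.52 Å long (0.21).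

Is there any pause on the way? The blind forecast that the path would run in one stage holds: the path has a single stage.

Which of the donor's two bonds to hydrogen goes first? At the saddle point itself, C8-H8 is further along than N1-H1 at the transition state. Regarding the sequence over the whole path, the blind forecast that C8-H8 would change before N1-H1 along the path has the numbers leaning for it: they put C8-H8 ahead, though not by enough on every measure for a firm call.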